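Look at this step with me: `Cl[C:9]#[N+:1][O-:8].CS[C:4]1=[CH:7]C(=O)C=CC1=O>>CS[C@@:4]12C(=O)C=CC(=O)[C@@H:7]1[O:8][N:1]=[C:9]2Cl`. Two bonds have to be made, C9-C4 and O8-C7. What has to be broken? Nothing outright: in the drawing, C9-N1 goes from triple to double, and C4-C7 drops to a single bond.

The step drawn here, read from left to right, is a 1,3-dipolar cycloaddition of a nitrile oxide to an alkene.

You can read the partners straight off the structures. In `[O-:8][N+:1]#[C:9]Cl`, C9 carries the chlorine and is joined to N1, which carries O8. In `CS[C:4]1=[CH:7]C(=O)C=CC1=O`, a six-membered ring holds two carbonyl groups, C4 bears the methylthio group and C7 bears a hydrogen. So C9 ends up on the carbon with the sulfur group, and O8 on the carbon with the hydrogen.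

At the saddle point, the reacting atoms form a ring of five atoms. That saddle point and the minima on both sides were optimised at B3LYP-D3(BJ)/def2-SVP, and every other level you meet today is a single point on those geometries. So what is open? How high is the barrier at each level? And how far does each number lie from the one at the geometry's own level?

For the energies, unless something else is named, barriers are counted from the separated molecules and given in electronic energy, in the gas phase, at B3LYP-D3(BJ)/def2-SVP. Our reference from the calculation is a 6.1 kcal/mol barrier at B3LYP-D3(BJ)/def2-SVP in the gas phase, in electronic energy, above the separated molecules. What about the other levels? The calculation gives a 9.9 kcal/mol barrier at PBE0-D3(BJ)/def2-TZVP//B3LYP-D3(BJ)/def2-SVP in the gas phase, in electronic energy, above the separated molecules. Next you have an 11.0 kcal/mol barrier at ωB97M-V/def2-TZVP//B3LYP-D3(BJ)/def2-SVP in the gas phase, in electronic energy, above the separated molecules. The remaining level brings a 15.3 kcal/mol barrier at ωB97X-D/def2-TZVP//B3LYP-D3(BJ)/def2-SVP in the gas phase, in electronic energy, above the separated molecules.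

Now turn to the two ends of the path. What separates the two sides? Start with a -36.6 kcal/mol reaction energy at B3LYP-D3(BJ)/def2-SVP in the gas phase, in electronic energy, between the separate, relaxed molecules of the two sides. Computed next is a -38.7 kcal/mol reaction energy at PBE0-D3(BJ)/def2-TZVP//B3LYP-D3(BJ)/def2-SVP in the gas phase, in electronic energy, between the separate, relaxed molecules of the two sides. After that you have a -45.1 kcal/mol reaction energy at ωB97M-V/def2-TZVP//B3LYP-D3(BJ)/def2-SVP in the gas phase, in electronic energy, between the separate, relaxed molecules of the two sides. The remaining level brings a -37.5 kcal/mol reaction energy at ωB97X-D/def2-TZVP//B3LYP-D3(BJ)/def2-SVP in the gas phase, in electronic energy, between the separate, relaxed molecules of the two sides.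

Back to the barrier, then, and to the size of each shift, taken in the same order. Going from B3LYP-D3(BJ)/def2-SVP to PBE0-D3(BJ)/def2-TZVP//B3LYP-D3(BJ)/def2-SVP, in electronic energy in the gas phase, raises the barrier, counted from the separated molecules, by 3.8 kcal/mol. One level on, going from B3LYP-D3(BJ)/def2-SVP to ωB97M-V/def2-TZVP//B3LYP-D3(BJ)/def2-SVP, in electronic energy in the gas phase, raises the barrier, counted from the separated molecules, by 4.9 kcal/mol. For the remaining level, going from B3LYP-D3(BJ)/def2-SVP to ωB97X-D/def2-TZVP//B3LYP-D3(BJ)/def2-SVP, in electronic energy in the gas phase, raises the barrier, counted from the separated molecules, by 9.2 kcal/mol.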